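Start with what is drawn: `CC[c:2]1o[cH:3][cH:9][cH:6]1.COC(OC)[CH:8]=[O:5]>>CC[C@:2]12O[C@H:3]([CH:9]=[CH:6]1)[O:5][C@@H:8]2C(OC)OC`. The furan `CC[c:2]1o[cH:3][cH:9][cH:6]1` carries an ethyl group on C2, and the aldehyde `COC(OC)[CH:8]=[O:5]` has a dimethoxymethyl group on its carbonyl carbon C8. The other member puts a methylthio group on C2 in place of ethyl, giving `CS[c:2]1o[cH:3][cH:9][cH:6]1`, with the same aldehyde. Nothing else differs. Two bonds form, C2-C8 and C3-O5. The changed group therefore sits directly on an atom that gains a bond. C3, on the other side of the ring oxygen, carries just a hydrogen. In the product C6-C9 rises to a double bond, while C2-C6, C9-C3 and C8-O5 each drop to a single bond.

From these structures the forecaster expected ethyl to help the ring carry positive charge at the carbon becoming quaternary. The forecaster reasoned that the sulfur of the methylthio group would donate only weakly into the ring and would pull on it as well. Once C2 started to pyramidalise, its lone pair would be out of conjugation and could give no help with that charge. The forecaster thought the larger group would also sit close to the incoming acetal and add some cost. The forecaster expected the ethyl member to have the lower barrier, and it expected a definite margin between the two.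

Unless something else is named, barriers are counted from the separated molecules and given in electronic energy, in the gas phase, at ωB97M-V/def2-TZVP//B3LYP-D3(BJ)/def2-SVP. The blind forecast that the ethyl member would have the lower barrier holds: the barrier in electronic energy above the separated molecules at ωB97M-V/def2-TZVP//B3LYP-D3(BJ)/def2-SVP in the gas phase for the methylthio member, 21.0 kcal/mol, is higher than that for the ethyl member, 19.9 kcal/mol. On the size of the difference, the blind forecast of 1.5 kcal/mol for the gap by which the ethyl member would lie below the other, both barriers taken in electronic energy above the separated molecules at ωB97M-V/def2-TZVP//B3LYP-D3(BJ)/def2-SVP in the gas phase, came out 0.4 kcal/mol too large, which counts as a hit. Read across the pair, the barrier in electronic energy above the separated molecules at ωB97M-V/def2-TZVP//B3LYP-D3(BJ)/def2-SVP in the gas phase of the methylthio member lies 1.1 kcal/mol above that of the ethyl member.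

Now to the transition states. In both members the reacting atoms form a ring of six atoms and the arrangement is endo. By bond order is meant the Wiberg bond order in the IAO basis, by charge the IAO charge, at B3LYP-D3(BJ)/def2-SVP. The transition state is central in both members.

The group sits on C2. The next bond to ask about is C2-C8. The optimised structures have a C2-C8 distance of 1.89 Å at the transition state of the ethyl member and a C2-C8 distance of 1.92 Å at the transition state of the methylthio member. Across the ring lies C3-O5, where C3-O5 at the transition state of the methylthio member, 1.96 Å, is shorter than that bond at the transition state of the ethyl member, 2.00 Å. Within the ethyl member, C2-C8 is further along than C3-O5 at the transition state of the ethyl member.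

Back on C2, the charge on C2 at the transition state of the ethyl member, 0.18 e, is more positive than that at the transition state of the methylthio member, 0.04 e. For the remaining reacting atoms, the two members are about the same in the charge on C3, the charge on C8 and the charge on O5, all at the transition state. At the end of the step, the reaction energy in electronic energy between the separate, relaxed molecules of the two sides at ωB97M-V/def2-TZVP//B3LYP-D3(BJ)/def2-SVP in the gas phase for the methylthio member, -1.7 kcal/mol, is higher than that for the ethyl member, -3.1 kcal/mol. Returning once more to the barriers, the barrier in electronic energy above the separated molecules at B3LYP-D3(BJ)/def2-SVP in the gas phase for the ethyl member, 18.2 kcal/mol, and that for the methylthio member, 18.9 kcal/mol, are about the same.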